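The 3-nitrophenyl member: `[F:7][C:8][F:4].CC(C)(c1cccc([N+](=O)[O-])c1)[C:2]#[CH:9]>>CC(C)(c1cccc([N+](=O)[O-])c1)[C:2]1=[CH:9][C:8]1([F:7])[F:4]`

The 3-fluorophenyl member: `[F:7][C:8][F:4].CC(C)(c1cccc(F)c1)[C:2]#[CH:9]>>CC(C)(c1cccc(F)c1)[C:2]1=[CH:9][C:8]1([F:7])[F:4]`

The two reactions drawn here belong to one class: read from left to right, each is an addition of a singlet carbene to an alkyne (a cyclopropene forms).

Same in both: the carbene and the reacting end of the alkyne. The carbene is difluorocarbene, with carbon C8 carrying just two substituents, F7 and F4. The alkyne is terminal: C9 carries a hydrogen, and C2, the other alkyne carbon, is bonded to a quaternary carbon. That quaternary carbon holds two methyl groups and a phenyl ring.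

Two bonds form, C8-C9 and C8-C2, both at the carbene carbon, and no bond breaks as drawn. C2-C9 is drawn as a triple bond in the alkyne and as a double bond in the product.

The one group that changes sits on the phenyl ring: a nitro group in the 3-nitrophenyl member, a fluorine atom in the 3-fluorophenyl member. Either way it stands meta to the ring carbon attached to the quaternary carbon. Note for later: this group is neither on a reacting atom nor next to one. It is further off, with the quaternary carbon and part of the ring lying between it and C2.

Each product is a cyclopropene, with a three-membered ring. In that ring, C8 holds F7 and F4, while C2 and C9 share the double bond. C9 keeps its hydrogen, and C2 keeps the quaternary carbon with the substituted phenyl ring.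

The level and the medium stay the same throughout: B3LYP-D3(BJ)/def2-SVP, in the gas phase; both kinds of energy are computed on one set of geometries, optimised at B3LYP-D3(BJ)/def2-SVP, with the harmonic frequencies from there; a barrier means, for both members, the height above the separated molecules; two barriers that lie 1.0 kcal/mol or less apart count as too close to call; for the free energies every molecule counts as an ideal gas at 1 atm and 298.15 K; two freely moving molecules have become one body at the saddle point, which trades translation and rotation for vibration, and the free energy counts this trade where the electronic energy does not.

The 3-nitrophenyl member's barrier stands at 3.8 kcal/mol and the 3-fluorophenyl member's at 5.7 kcal/mol in electronic energy; the gap is 1.9 kcal/mol, and the lower barrier is the 3-nitrophenyl member's.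

For the 3-nitrophenyl member the barrier in free energy is 16.1 kcal/mol, for the 3-fluorophenyl member it is 17.5 kcal/mol; the gap is 1.4 kcal/mol, and the lower barrier is the 3-nitrophenyl member's.

Between electronic energy and free energy the two barriers move by +12.3 kcal/mol (the 3-nitrophenyl member) and +11.8 kcal/mol (the 3-fluorophenyl member); the gap, the 3-fluorophenyl member's barrier less the 3-nitrophenyl member's, goes from +1.9 kcal/mol to +1.4 kcal/mol: a move of 0.5 kcal/mol.

With 79 pairs of 36 reactions of this class counted, by size, the median move is 11.8 kcal/mol for a barrier and 0.2 kcal/mol for a gap, and eight gaps of ten move by 0.5 kcal/mol or less; counted over the 33 pairs whose gap is called in electronic energy: the same order in free energy in 30, the other order in none, too close to call in 3; the count takes in this pair too.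

Turning to a further pair of the class, the gap in free energy is usually found within 0.5 kcal/mol of the gap in electronic energy; the barriers themselves move at least twice as far: 11.8 kcal/mol in the median against 0.2 kcal/mol; how true the harmonic treatment is lies outside these numbers.

This pair's gap moves by 0.5 kcal/mol, within the allowance of 0.5 kcal/mol; the order of the two holds, with the 3-nitrophenyl member the lower in electronic energy as in free energy.

How often such an estimate holds was counted on some computed cases of the class; for further cases it may hold less often.

Outside that comparison, on the same geometries, the more reliable ωB97M-V/def2-TZVP gives electronic barriers of 10.9 kcal/mol for the 3-nitrophenyl member and 12.3 kcal/mol for the 3-fluorophenyl member.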